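Two bonds have to be made and two double bonds reduced in `C[C:3](Cl)=[C:2]=O.CC(C)[CH:8]=[O:4]>>CC(C)[C@@H:8]1[C@@:3](C)(Cl)[C:2](=O)[O:4]1`: C3-C8 and C2-O4 form, while C3-C2 and C8-O4 each drop to a single bond. No bond breaks outright. The step drawn here, read from left to right, is a [2+2] cycloaddition of a ketene with a carbonyl compound to a beta-lactone.

What does the ketene bring to the step? The ketene `C[C:3](Cl)=[C:2]=O` is a chain of three atoms joined by two double bonds: C3, C2 and an oxygen that carries no label. C3 bears a methyl group and a chlorine atom and has no hydrogen. C2 bears no substituent; its two double bonds, one to C3 and one to the unlabelled oxygen, are all it has.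

What does the carbonyl compound bring? The carbonyl compound `CC(C)[CH:8]=[O:4]` is an aldehyde. C8 bears a hydrogen atom and an isopropyl group and is double-bonded to O4, and O4 is attached to nothing else.

Which atoms pair up? Each molecule offers two neighbouring atoms. C3 of the ketene meets C8 of the aldehyde, and C2 of the ketene meets O4. The unlabelled oxygen lies outside the list of changing bonds and remains double-bonded to C2.

What is new in the product? The product `CC(C)[C@@H:8]1[C@@:3](C)(Cl)[C:2](=O)[O:4]1` contains a four-membered ring made of C3, C2, O4 and C8. C3 now bears its methyl group and chlorine atom beside its two ring bonds, and C2 is the carbonyl carbon of the ring. C3 and C8 are both drawn as stereocentres.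

The geometries come from B3LYP-D3(BJ)/def2-SVP; the barriers, electronic energies in the gas phase, count from the separated molecules.

The barrier of this step: 21.0 kcal/mol at M06-2X/def2-TZVP; 19.9 kcal/mol at ωB97M-V/def2-TZVP; the move, -1.1 kcal/mol.

That move has a median of -0.9 kcal/mol in its class (357 steps computed alike) and runs from -1.3 kcal/mol to 0.0 kcal/mol in eight of ten: this step lies inside that span.

For a next step of this class computed alike: add the class's median to the barrier at M06-2X/def2-TZVP and allow for 0.9 kcal/mol: so near the sum came to the barrier at ωB97M-V/def2-TZVP in eight of ten or more of these steps.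

Tried on this step: 20.1 kcal/mol expected, 19.9 kcal/mol found at ωB97M-V/def2-TZVP: off by 0.2 kcal/mol, inside the allowance.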